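`CC(C)O[C:10](=[O:3])[CH:4]=[C:9]=[O:5].CCC[CH:2]=[O:1]`

O3-C2 and C9-O1 are the two bonds to be made in `CC(C)O[C:10](=[O:3])[CH:4]=[C:9]=[O:5].CCC[CH:2]=[O:1]>>CCC[C@@H:2]1[O:3][C:10](OC(C)C)=[CH:4][C:9](=[O:5])[O:1]1`. As drawn, from left to right, this step is a [4+2] cycloaddition of an alpha-oxoketene with a carbonyl compound to a 1,3-dioxin-4-one.

What are the two molecules? One partner, `CC(C)O[C:10](=[O:3])[CH:4]=[C:9]=[O:5]`, is an isopropyl ester. Its carbonyl carbon C10 carries O3 and the isopropoxy oxygen, and it is joined through the carbon C4, which bears one hydrogen, to the ketene carbon C9, which bears O5. The other partner, `CCC[CH:2]=[O:1]`, is butanal. Its carbonyl carbon C2 bears O1, one hydrogen and a propyl chain.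

Which atoms meet? O3, the ester's carbonyl oxygen, bonds to the aldehyde carbon C2. O1, the aldehyde oxygen, bonds to the ketene carbon C9. The chain O3, C10, C4, C9 of the ester partner thus takes the unit C2, O1 of the aldehyde between its two ends.

What becomes of the bonds already there? No pair of bonded atoms comes apart in the drawing. O3-C10 drops to a single bond. C4-C9 drops to a single bond. C2-O1 drops to a single bond. C10-C4 rises to a double bond. O5 is drawn with a double bond to C9 on both sides of the arrow.

What is new in the product? A six-membered ring of O3, C10, C4, C9, O1 and C2. C2 now bears two ring oxygens, and it is a stereocentre, with one configuration as drawn. C10 bears the isopropoxy group on the new double bond, and C9 bears both O1 and O5.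

Barriers from the complex of the two partners, in electronic energy, in the gas phase, on geometries optimised at B3LYP-D3(BJ)/def2-SVP. From the separated molecules this step's barrier at B3LYP-D3(BJ)/def2-SVP reads 0.9 kcal/mol; they first bind to a complex 5.9 kcal/mol below them, and from that complex the barriers here are counted. The depth of the complex is no sharp number here: in a double-zeta basis close partners borrow each other's basis functions, and that lowers both the complex and the transition state by a few kcal/mol against the separated molecules. This step's barrier reads 6.8 kcal/mol at B3LYP-D3(BJ)/def2-SVP and 10.7 kcal/mol at ωB97M-V/def2-TZVP, a move by +3.9 kcal/mol. That move has a median of +3.2 kcal/mol in its class (248 steps computed alike) and runs from +2.1 kcal/mol to +3.8 kcal/mol in eight of ten: this step lies over the upper end of that span. Add the class's median to a barrier at B3LYP-D3(BJ)/def2-SVP: in eight of ten or more of these steps the sum lay within 1.1 kcal/mol of the barrier at ωB97M-V/def2-TZVP; on a next step of the class allow for as much. This step's own sum, 10.0 kcal/mol, misses its barrier at ωB97M-V/def2-TZVP by 0.7 kcal/mol: within the allowance; that allowance is the span's longer side: a step can lie beyond the nearer end of the span and within the allowance; taken as it is, the barrier at B3LYP-D3(BJ)/def2-SVP misses that at ωB97M-V/def2-TZVP by 3.9 kcal/mol; this step is one of the 248 steps counted.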